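The diene `CC(=O)/[CH:5]=[CH:3]/[CH:9]=[CH2:4]` carries an acetyl group on C5, and the imine `C/[N:8]=[CH:2]/c1ccoc1` carries a furan ring on C2 and a methyl group on N8. In `CC(=O)/[CH:5]=[CH:3]/[CH:9]=[CH2:4].C/[N:8]=[CH:2]/c1ccoc1>>CC(=O)[C@H:5]1[CH:3]=[CH:9][CH2:4][N:8](C)[C@@H:2]1c1ccoc1` two bonds form, C5-C2 and C4-N8, and a six-membered ring closes. The other member keeps the same imine and uses the diene `C/[CH:5]=[CH:3]/[CH:9]=[CH2:4]`, with a methyl group on C5. The group on C5 is the one change, and it stands on an atom that gains a bond.

What should that group do to the barrier? The forecaster reasoned that the acetyl group would pull electron density out of the diene and would leave C4 electrophilic. It reasoned that N8 would reach for C4 and that C2 would reach for C5. The forecaster judged that both forming bonds would be charge-matched in this way. The forecaster thought the methyl group would do the opposite and would leave the pairing mismatched. The forecaster expected the lower barrier for the acetyl member, and it guessed a definite gap between the two.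

The setting, unless another is named: electronic energy, ωB97M-V/def2-TZVP//B3LYP-D3(BJ)/def2-SVP, the gas phase, with a barrier measured from the separated molecules. On the order of the two barriers, the blind forecast that the acetyl member would have the lower barrier holds: the barrier in electronic energy above the separated molecules at ωB97M-V/def2-TZVP//B3LYP-D3(BJ)/def2-SVP in the gas phase for the acetyl member, 18.6 kcal/mol, is lower than that for the methyl member, 25.3 kcal/mol. The blind forecast of 4.0 kcal/mol for the gap by which the acetyl member would lie below the other, both barriers taken in electronic energy above the separated molecules at ωB97M-V/def2-TZVP//B3LYP-D3(BJ)/def2-SVP in the gas phase, came out 2.7 kcal/mol too small.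

Set side by side, the barrier in electronic energy above the separated molecules at ωB97M-V/def2-TZVP//B3LYP-D3(BJ)/def2-SVP in the gas phase of the methyl member lies 6.7 kcal/mol above that of the acetyl member.

What do the two transition states look like? By bond order is meant the Wiberg bond order in the IAO basis, at B3LYP-D3(BJ)/def2-SVP. The bond to ask about next is C5-C2, on the atom bearing the group. Here the share of its change in bond order that C5-C2 has made at the transition state of the methyl member, 20%, is larger than that at the transition state of the acetyl member, 12%. At the other end of the diene, the share of its change in bond order that C4-N8 has made at the transition state of the acetyl member, 53%, and that at the transition state of the methyl member, 56%, are about the same.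

Which bond is further along within each member? At the transition state of the acetyl member, C4-N8 is further along than C5-C2, and at the transition state of the methyl member, C4-N8 is further along than C5-C2.

How evenly do the two bonds change? The synchronicity at the transition state of the acetyl member, 0.36, is smaller than that at the transition state of the methyl member, 0.53. Over both forming bonds, the mean share of their change in bond order that the two forming bonds have made at the transition state of the methyl member, 38%, is larger than that at the transition state of the acetyl member, 32%. The transition state is early in both members.

Where does each step end? The reaction energy in electronic energy between the separate, relaxed molecules of the two sides at ωB97M-V/def2-TZVP//B3LYP-D3(BJ)/def2-SVP in the gas phase for the methyl member, -30.2 kcal/mol, is lower than that for the acetyl member, -28.7 kcal/mol.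

One last look at the barriers: the barrier in electronic energy above the separated molecules at B3LYP-D3(BJ)/def2-SVP in the gas phase for the acetyl member, 11.1 kcal/mol, is lower than that for the methyl member, 17.7 kcal/mol.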